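`c1ccc([C:6]#[N+:1][N-:7][C:3](C2CCC2)=[CH2:9])cc1`

Which bonds have to be made and broken here, and between which atoms: C6-C9, N7-C3, C6-N1, C3-C9? Read them off the reaction as drawn: `c1ccc([C:6]#[N+:1][N-:7][C:3](C2CCC2)=[CH2:9])cc1>>c1ccc([C:6]2=[N:1][N:7]=[C:3](C3CCC3)[CH2:9]2)cc1`. The step drawn here, read from left to right, is a 1,5-electrocyclisation of an N-vinyl nitrile imine.

Walk along the reactant with me, and note what each atom carries. Start at the phenyl group, a six-membered ring of carbons attached to C6. C6 holds a triple bond to N1, and N1 bears a formal positive charge. N1 is bonded to N7, which bears a formal negative charge. N7 is joined to C3 by a single bond. C3 carries a cyclobutyl group, a four-membered ring, and a double bond to C9. And C9? It is a methylene end with two hydrogens. You are looking at an open chain of five atoms, C6, N1, N7, C3 and C9, with the phenyl group at one end and a methylene at the other.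

What has to happen? The two ends of that chain have to join. C6-C9 is the new bond, and it is the one bond that forms. Does anything break outright? No: no atom leaves, and reactant and product are isomers. The remaining changes are changes of bond order. C6-N1 drops from a triple to a double bond. C3-C9 drops to a single bond. N7-C3 rises to a double bond.

What do you have then? A five-membered ring of C6, N1, N7, C3 and C9 with no formal charges, in which C9 is a ring methylene between C6, still bearing the phenyl group, and C3, still bearing the cyclobutyl group. And the phenyl and cyclobutyl rings themselves? None of their bonds stands among those that change.

Counted from the reactant at its lowest located minimum; in this class one molecule passes through the saddle point; all at B3LYP-D3(BJ)/def2-SVP, geometries and harmonic frequencies too, as an ideal gas at 298.15 K and 1 atm. Added here are the changes in zero-point energy and thermal enthalpy and the entropy term, which is minus the temperature times the change in entropy. A correction of +0.7 kcal/mol leads from 17.1 kcal/mol in electronic energy to 17.8 kcal/mol in free energy. By itself the entropy term is +1.9 kcal/mol: on one molecule's way to the saddle point, translation and nearly all rotation stay as they were. Four in five of 99 counted reactions of the class show a correction from -0.1 kcal/mol to +1.2 kcal/mol, median +0.7 kcal/mol; here it lies inside that range. Adding 0.7 kcal/mol to the electronic barrier of each of these reactions gave the one in free energy to within 0.8 kcal/mol in at least four cases in five: the margin to keep. Here: 17.1 kcal/mol plus 0.7 kcal/mol makes 17.8 kcal/mol, against 17.8 kcal/mol computed: 0.0 kcal/mol apart, inside the margin.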